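Let us start with what is drawn on the board: `C[Si](C)(C)O/[CH:5]=[CH:1]/[CH2:8][O:3][CH:9]=[CH2:4]`. A trimethylsilyloxy group sits on C5, one end of the C1-C5 double bond. C1 carries the methylene C8, and C8 is bonded to the ether oxygen O3. On the other side of O3 stands a vinyl group, C9 and the terminal methylene C4. In the product, `C[Si](C)(C)O[C@@H:5]([CH2:4][CH:9]=[O:3])[CH:1]=[CH2:8]`, the silyloxy group sits on a saturated C5.

We can read the changes off the two drawings. C4-C5 forms and O3-C8 breaks. C9-O3 rises to a double bond, and so an aldehyde appears. C8-C1 rises to a double bond as well. C4-C9 drops to a single bond, and C1-C5 drops to a single bond. The reacting atoms make a ring of six atoms at the saddle point, and its shape is a chair.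

What would one expect from the structures alone? The forecaster reasoned that the oxygen substituent on C5 should feed electron density into the carbon that makes the new bond. It reasoned that silicon should weaken this effect, so the barrier was expected to lie only slightly below that of the unsubstituted parent. For the reaction energy, the forecaster thought that trading a carbon-carbon pi bond for a carbonyl group should release energy. It argued that the reactant's conjugation between oxygen and the double bond would be lost in the product, so the release was expected to be somewhat reduced against the parent.

Now we need a convention for the energies: barriers are counted from the reactant at its lowest located minimum; unless something else is named they are given in electronic energy, in the gas phase, at ωB97M-V/def2-TZVP//B3LYP-D3(BJ)/def2-SVP. For the chair saddle point the calculation gives a barrier of 32.5 kcal/mol in electronic energy above the reactant at its lowest located minimum at ωB97M-V/def2-TZVP//B3LYP-D3(BJ)/def2-SVP in the gas phase. The blind forecast of 27.0 kcal/mol for the barrier in electronic energy above the reactant at its lowest located minimum at ωB97M-V/def2-TZVP//B3LYP-D3(BJ)/def2-SVP in the gas phase was 5.5 kcal/mol too low. On the other side of the hill we find a reaction energy of -16.4 kcal/mol in electronic energy between the separate, relaxed molecules of the two sides at ωB97M-V/def2-TZVP//B3LYP-D3(BJ)/def2-SVP in the gas phase. As for that quantity, the blind forecast of -13.0 kcal/mol for the reaction energy in electronic energy between the separate, relaxed molecules of the two sides at ωB97M-V/def2-TZVP//B3LYP-D3(BJ)/def2-SVP in the gas phase was 3.4 kcal/mol too high.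

We keep the same saddle point and vary the level. Keeping the structures of the saddle point and of the minima on both sides as B3LYP-D3(BJ)/def2-SVP gave them, the barrier in electronic energy above the reactant at its lowest located minimum in the gas phase is 25.7 kcal/mol at B3LYP-D3(BJ)/def2-SVP, 32.1 kcal/mol at M06-2X/6-311+G(d,p), 29.3 kcal/mol at PBE0-D3(BJ)/def2-SVP and 32.5 kcal/mol at ωB97M-V/def2-TZVP. Against the geometry's own level we note two shifts. In electronic energy in the gas phase, the change from B3LYP-D3(BJ)/def2-SVP to PBE0-D3(BJ)/def2-SVP//B3LYP-D3(BJ)/def2-SVP raises the barrier, counted from the reactant at its lowest located minimum, by 3.5 kcal/mol. In electronic energy in the gas phase, the change from B3LYP-D3(BJ)/def2-SVP to M06-2X/6-311+G(d,p)//B3LYP-D3(BJ)/def2-SVP raises the barrier, counted from the reactant at its lowest located minimum, by 6.4 kcal/mol.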